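`CC(=O)[C:4](C)=[N+:5]=[N-:9].Br[C:2]#[CH:3]`

Two bonds have to form, and neither exists yet: C4 and N9, the two ends of the chain C4, N5, N9 in `CC(=O)[C:4](C)=[N+:5]=[N-:9]`, must each bond to a carbon of the triple bond C2-C3 in `Br[C:2]#[CH:3]`. Nothing has to break outright in the drawing. C4-N5 drops to a single bond. C2-C3 drops to a double bond. N5-N9 is drawn double on both sides of the arrow. Each product holds a ring of five atoms, and C4 keeps its methyl group and its acetyl group.

What can differ, then? C2 carries the bromine and C3 carries the hydrogen, so the two ends of the triple bond are distinct and there are two ways of joining. On the substituted carbon at nitrogen path, C4-C3 and N9-C2 form, as in `CC(=O)[C:4](C)=[N+:5]=[N-:9].Br[C:2]#[CH:3]>>CC(=O)[C@@:4]1(C)[N:5]=[N:9][C:2](Br)=[CH:3]1`. On the substituted carbon at carbon path, C4-C2 and N9-C3 form, as in `CC(=O)[C:4](C)=[N+:5]=[N-:9].Br[C:2]#[CH:3]>>CC(=O)[C@:4]1(C)[N:5]=[N:9][CH:3]=[C:2]1Br`. In `CC(=O)[C@:4]1(C)[CH:3]=[C:2](Br)[N:9]=[N:5]1` the bromine-bearing C2 is bonded to N9, and in `CC(=O)[C@:4]1(C)[N:5]=[N:9][CH:3]=[C:2]1Br` it is bonded to C4. The bonds that change are otherwise of the same kind in both paths, and the drawings alone settle nothing further.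

A careful reader needs three answers before saying anything about these two paths. How far have the new bonds come at each transition state? How high is each barrier, counted from the same pair of molecules? And does anything separate the two transition states?

Progress needs a yardstick, and here it is bond order: the bond orders are of Wiberg's kind, in the IAO basis, at B3LYP-D3(BJ)/def2-SVP. Each transition state has the reacting atoms in a ring of five atoms and has the acetyl carbonyl group s-trans to the reacting C4-N5 double bond. Take the substituted carbon at nitrogen path and ask about each new bond in turn. C4-C3 has covered 29% of the way to its product bond order at the transition state of the substituted carbon at nitrogen path, and N9-C2 has covered 23% of the way to its product bond order. The same question goes to the substituted carbon at carbon path. C4-C2 has covered 27% of the way to its product bond order at the transition state of the substituted carbon at carbon path, and N9-C3 has covered 25% of the way to its product bond order.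

Bond orders give no height, and the height is the next thing to know. Unless something else is named, an energy here is an electronic energy at ωB97M-V/def2-TZVP on geometries from B3LYP-D3(BJ)/def2-SVP in the gas phase, and a barrier is counted from the separated molecules. Both paths start from one common zero, and each has its own barrier. The barrier in electronic energy above the separated molecules at ωB97M-V/def2-TZVP//B3LYP-D3(BJ)/def2-SVP in the gas phase on the substituted carbon at nitrogen path, 15.7 kcal/mol, and that on the substituted carbon at carbon path, 15.9 kcal/mol, are about the same.

Does that gap separate the two paths? The barrier in electronic energy above the separated molecules at ωB97M-V/def2-TZVP//B3LYP-D3(BJ)/def2-SVP in the gas phase of the substituted carbon at carbon path and that of the substituted carbon at nitrogen path lie 0.2 kcal/mol apart, which counts as about the same. For a verdict between them, the substituted carbon at nitrogen path and the substituted carbon at carbon path lie too close to name a winner.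

What about the far side of each barrier, the two rings themselves? The reaction energy in electronic energy between the separate, relaxed molecules of the two sides at ωB97M-V/def2-TZVP//B3LYP-D3(BJ)/def2-SVP in the gas phase on the substituted carbon at nitrogen path, -53.9 kcal/mol, and that on the substituted carbon at carbon path, -54.1 kcal/mol, are about the same.

That leaves the transition states, one question at a time. Where do they stand along the reaction? The transition state is early in both paths. How much of the bond change has been made at each of them? The mean share of their change in bond order that the two forming bonds have made at the transition state of the substituted carbon at nitrogen path, 26%, and that at the transition state of the substituted carbon at carbon path, 26%, are about the same. And how evenly do the two new bonds share that change? The synchronicity at the transition state of the substituted carbon at nitrogen path, 0.89, is smaller than that at the transition state of the substituted carbon at carbon path, 0.96.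

A sceptic asks one thing more: what do the two barriers come to with the method that produced the geometries? There, the barrier in electronic energy above the separated molecules at B3LYP-D3(BJ)/def2-SVP in the gas phase on the substituted carbon at nitrogen path, 12.7 kcal/mol, and that on the substituted carbon at carbon path, 12.2 kcal/mol, are about the same.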